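The bonds to make and break in `C[SiH2:4][CH2:1][C@H:2](CC#N)[F:3]>>C[SiH2:4][F:3].N#CC[CH:2]=[CH2:1]`: Si4-F3 forms, Si4-C1 breaks and C2-F3 breaks. Reading the labels, Si4 carries a methyl group and two hydrogens, C1 is the methylene between silicon and C2, and C2 carries F3 and the cyanomethyl arm. Fluorine goes over from carbon to silicon, one molecule becomes two, and C1-C2 rises to a double bond. The step drawn here, read from left to right, is a four-centre beta-elimination of a 2-substituted ethylsilane.

What is open: how high is the saddle point, how far does that height move with the kind of energy, from which minimum does the count start, and where does the step end? One saddle point, several correct numbers, so keep them in a fixed order. The convention for these notes: unless something else is named, an energy here is an electronic energy at ωB97M-V/def2-TZVP on geometries from B3LYP-D3(BJ)/def2-SVP in the gas phase and a barrier is counted from the reactant at its lowest located minimum.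

The calculation finds a barrier of 37.2 kcal/mol in electronic energy above the reactant at its lowest located minimum at ωB97M-V/def2-TZVP//B3LYP-D3(BJ)/def2-SVP in the gas phase. Zero-point energy is the next rung, and there the count is a barrier of 35.8 kcal/mol in electronic energy with zero-point energy above the reactant at its lowest located minimum at ωB97M-V/def2-TZVP//B3LYP-D3(BJ)/def2-SVP in the gas phase. In shift form, the barrier, counted from the reactant at its lowest located minimum, falls by 1.4 kcal/mol when electronic energy with zero-point energy takes the place of electronic energy at B3LYP-D3(BJ)/def2-SVP in the gas phase. Enthalpy comes next, with a barrier of 35.7 kcal/mol in enthalpy above the reactant at its lowest located minimum at ωB97M-V/def2-TZVP//B3LYP-D3(BJ)/def2-SVP in the gas phase. As a shift, the barrier, counted from the reactant at its lowest located minimum, falls by 1.5 kcal/mol when enthalpy takes the place of electronic energy at B3LYP-D3(BJ)/def2-SVP in the gas phase. Then free energy, where the harmonic treatment has a barrier of 36.2 kcal/mol in free energy (harmonic, 1 atm) above the reactant at its lowest located minimum at ωB97M-V/def2-TZVP//B3LYP-D3(BJ)/def2-SVP in the gas phase.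

Now the soft vibrations. The treatment of low modes after Grimme gives each vibration an entropy between that of a harmonic oscillator and that of a free rotor, closer to the rotor the softer the vibration, and leaves zero-point energy and enthalpy harmonic. With that treatment the count is a barrier of 36.1 kcal/mol in free energy (low modes after Grimme, 1 atm) above the reactant at its lowest located minimum at ωB97M-V/def2-TZVP//B3LYP-D3(BJ)/def2-SVP in the gas phase. As a shift, the barrier, counted from the reactant at its lowest located minimum, falls by 1.1 kcal/mol when free energy (low modes after Grimme, 1 atm) takes the place of electronic energy at B3LYP-D3(BJ)/def2-SVP in the gas phase.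

The standard state is the last rung. The harmonic count there is a barrier of 36.2 kcal/mol in free energy (harmonic, 1 M) above the reactant at its lowest located minimum at ωB97M-V/def2-TZVP//B3LYP-D3(BJ)/def2-SVP in the gas phase. The low-mode count is a barrier of 36.1 kcal/mol in free energy (low modes after Grimme, 1 M) above the reactant at its lowest located minimum at ωB97M-V/def2-TZVP//B3LYP-D3(BJ)/def2-SVP in the gas phase. In shift form, the barrier, counted from the reactant at its lowest located minimum, falls by 1.1 kcal/mol when free energy (low modes after Grimme, 1 M) takes the place of electronic energy at B3LYP-D3(BJ)/def2-SVP in the gas phase.

From where is the barrier counted? Every number up to here starts from the reactant at its lowest located minimum. The minimum at the reactant end of the path is a starting point of its own, and from it the calculation has a barrier of 36.6 kcal/mol in electronic energy above the minimum at the reactant end of the path at ωB97M-V/def2-TZVP//B3LYP-D3(BJ)/def2-SVP in the gas phase.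

Where does the step lead? The step shows a reaction energy of -17.1 kcal/mol in electronic energy between the minima at the two ends of the path at ωB97M-V/def2-TZVP//B3LYP-D3(BJ)/def2-SVP in the gas phase. The path also shows a reaction energy of -13.6 kcal/mol in electronic energy between the minima at the two ends of the path at B3LYP-D3(BJ)/def2-SVP in the gas phase.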